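The bonds at stake, as drawn in `CN(N)[C:3](=[O:5])[CH2:6][C:4](C)=O>>CN(N)[C:3]([O:5][C:4](C)=O)=[CH2:6]`: C4-O5 forms. In the same step, C6-C4 breaks. A class means here the same pattern of bonds that form, break or change their order, between the same elements; its members are steps of two public data sets, computed anew.

Now the reactant, atom by atom. `C[C:4](=O)[CH2:6][C:3](=[O:5])N(C)N` is an open chain, and its middle is C6, a methylene carbon with two hydrogens that links two carbonyl carbons, C3 and C4. C3 belongs to a hydrazide: it holds O5 by a double bond, and its third neighbour is a nitrogen bearing a methyl group and a second nitrogen, the amino nitrogen with its two hydrogens. C4 belongs to a methyl ketone: beside C6 it carries a methyl group and its own oxygen, doubly bonded and unlabelled. O5 has C3 as its one neighbour.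

Note to self: read C4 with its methyl group and its oxygen as one acetyl group. That group is bonded to carbon C6 in the reactant and to oxygen O5 in the product. Both sides have the same atoms, so this is an isomerisation, and no hydrogen changes place. Two further bonds change along with the pair above: C3-O5 drops to a single bond, and C6-C3 rises to a double bond. At the saddle point the reacting atoms C3, O5, C4 and C6 form a ring of four atoms.

New in the product `[CH2:6]=[C:3]([O:5][C:4](C)=O)N(C)N`: a terminal methylene, C6, doubly bonded to C3, and an ester link through O5, which now bridges C3 and C4. C3 bears O5 and the nitrogen, and C4 keeps its methyl group and its own oxygen.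

Electronic energies in the gas phase, barriers from the minimum at the reactant end of the path; both levels on geometries from B3LYP-D3(BJ)/def2-SVP. From B3LYP/def2-SVP to B3LYP-D3(BJ)/def2-SVP this step's barrier goes from 51.5 kcal/mol to 51.6 kcal/mol: by +0.1 kcal/mol. The class's own record, 241 steps computed alike: a median move of +0.3 kcal/mol, eight of ten from -0.4 kcal/mol to +0.7 kcal/mol: this step lies inside that span. A small median move, +0.3 kcal/mol: what counts on a next step of this class computed alike is the allowance, 0.7 kcal/mol around the barrier at B3LYP/def2-SVP with the median added: it held in eight of ten or more of these steps. For this step too the sum came within the allowance: 51.8 kcal/mol, 0.2 kcal/mol from its barrier at B3LYP-D3(BJ)/def2-SVP; with nothing added the two barriers lie 0.1 kcal/mol apart; this step is one of the 241 steps counted.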